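`CC(C)(C)OC(=O)C[S:8][O:1][CH2:4][C:2]#[CH:7]`

Let us begin with what is on the board. The sulfur S8 carries a methylene that leads to a tert-butyl ester, and its other bond goes to O1. O1 is bonded to the methylene carbon C4, and C4 carries the alkyne, with C2 as its inner carbon and C7 as its terminal carbon. We write the step out: `CC(C)(C)OC(=O)C[S:8][O:1][CH2:4][C:2]#[CH:7]>>CC(C)(C)OC(=O)C[S@@:8]([CH:7]=[C:2]=[CH2:4])=[O:1]`.

The step drawn here, read from left to right, is a [2,3]-sigmatropic rearrangement of a propargylic sulfenate to an allenyl sulfoxide.

Reading across the arrow, we see that C7-S8 forms and C4-O1 breaks. C2-C4 rises to a double bond, C2-C7 drops from a triple to a double bond, and O1-S8 gains double-bond character. At the transition state the reacting atoms form a ring of five atoms.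

What would we make of this from the structures alone? The forecaster pictured a compact cyclic shift with no charged intermediate. It reasoned that the ester carbonyl would pull some electron density from the sulfur lone pair, and that this would add slightly to the barrier. The forecaster expected the shift to run readily all the same. It reasoned that a weak sulfur-oxygen single bond would become a strong sulfoxide bond. The allene should cost something, but the sulfoxide gain should outweigh it, so the step should run downhill.

Now we need an energy scale. Energies are given in electronic energy at ωB97M-V/def2-TZVP//B3LYP-D3(BJ)/def2-SVP in the gas phase, unless something else is named, and a barrier is counted from the reactant at its lowest located minimum.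

The calculation puts the climb at a barrier of 24.6 kcal/mol in electronic energy above the reactant at its lowest located minimum at ωB97M-V/def2-TZVP//B3LYP-D3(BJ)/def2-SVP in the gas phase.

The blind forecast of 19.0 kcal/mol for the barrier in electronic energy above the reactant at its lowest located minimum at ωB97M-V/def2-TZVP//B3LYP-D3(BJ)/def2-SVP in the gas phase came out 5.6 kcal/mol too low.

Let us walk away from the bare electronic energy, one kind at a time. Zero-point energy comes next, and we write down a barrier of 22.9 kcal/mol in electronic energy with zero-point energy above the reactant at its lowest located minimum at ωB97M-V/def2-TZVP//B3LYP-D3(BJ)/def2-SVP in the gas phase. For enthalpy we have a barrier of 22.6 kcal/mol in enthalpy above the reactant at its lowest located minimum at ωB97M-V/def2-TZVP//B3LYP-D3(BJ)/def2-SVP in the gas phase.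

The next quantity is the one that enters the rate of the step: the gap between the transition state and the reactant with the thermal and entropy terms counted in. Here we find a barrier of 23.2 kcal/mol in free energy (harmonic, 1 atm) above the reactant at its lowest located minimum at ωB97M-V/def2-TZVP//B3LYP-D3(BJ)/def2-SVP in the gas phase. Changing the standard state gives a barrier of 23.2 kcal/mol in free energy (harmonic, 1 M) above the reactant at its lowest located minimum at ωB97M-V/def2-TZVP//B3LYP-D3(BJ)/def2-SVP in the gas phase. Turning to the treatment of the low modes, we have a barrier of 23.2 kcal/mol in free energy (low modes after Grimme, 1 atm) above the reactant at its lowest located minimum at ωB97M-V/def2-TZVP//B3LYP-D3(BJ)/def2-SVP in the gas phase. With both changes we write a barrier of 23.2 kcal/mol in free energy (low modes after Grimme, 1 M) above the reactant at its lowest located minimum at ωB97M-V/def2-TZVP//B3LYP-D3(BJ)/def2-SVP in the gas phase.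

Where do we start the count? Everything so far starts from the reactant at its lowest located minimum. The other starting point is the end of the path itself, with a barrier of 23.7 kcal/mol in electronic energy above the minimum at the reactant end of the path at ωB97M-V/def2-TZVP//B3LYP-D3(BJ)/def2-SVP in the gas phase.

Where does the step lead?

The step has a -3.2 kcal/mol reaction energy in electronic energy between the minima at the two ends of the path at ωB97M-V/def2-TZVP//B3LYP-D3(BJ)/def2-SVP in the gas phase.

We also find a 4.1 kcal/mol reaction energy in electronic energy between the minima at the two ends of the path at B3LYP-D3(BJ)/def2-SVP in the gas phase.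

We also note a -2.5 kcal/mol reaction energy in electronic energy between the separate, relaxed molecules of the two sides at ωB97M-V/def2-TZVP//B3LYP-D3(BJ)/def2-SVP in the gas phase.

The blind forecast of -20.0 kcal/mol for the reaction energy in electronic energy between the separate, relaxed molecules of the two sides at ωB97M-V/def2-TZVP//B3LYP-D3(BJ)/def2-SVP in the gas phase came out 17.5 kcal/mol too low.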